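In `FC(F)(F)O[C:8](=[CH2:9])[N-:7][N+:3]#[C:2]c1ccccc1>>FC(F)(F)O[C:8]1=[N:7][N:3]=[C:2](c2ccccc2)[CH2:9]1`, one bond has to be made, C2-C9, and three bonds change their order, N7-C8, C2-N3 and C8-C9. As drawn, from left to right, this step is a 1,5-electrocyclisation of an N-vinyl nitrile imine. The reactant `[CH2:9]=[C:8]([N-:7][N+:3]#[C:2]c1ccccc1)OC(F)(F)F` is one open-chain molecule whose reacting atoms are linked in the sequence C9, C8, N7, N3, C2. At one end of this chain lies C9, a methylene carbon with two hydrogens, joined by a double bond to C8. C8 carries the trifluoromethoxy group through its oxygen and is bonded to N7 by a single bond. N7 bears a formal negative charge and has two neighbours, C8 and N3. N3 bears a formal positive charge and is triply bonded to C2. The two formal charges stand on adjacent nitrogens, and the molecule as a whole is neutral. C2, at the other end of the chain, carries the phenyl group and no hydrogen. It has two neighbours in the reactant, N3 and a carbon of the phenyl ring, while C9 has C8 as its one neighbour among the heavy atoms. C9 and C2 are four bonds apart along the chain. The new bond C2-C9 closes the chain. C8-C9 drops to a single bond, N7-C8 rises to a double bond, and C2-N3, triple as drawn in the reactant, is a double bond on the right of the arrow. The product `FC(F)(F)O[C:8]1=[N:7][N:3]=[C:2](c2ccccc2)[CH2:9]1` is a five-membered ring of three carbons and two nitrogens, and it bears no formal charge. C9 is now a ring methylene between C2 and C8, with its two hydrogens in place. Counted from the reactant at its lowest located minimum; in this class one molecule passes through the saddle point; all at B3LYP-D3(BJ)/def2-SVP, geometries and harmonic frequencies too, as an ideal gas at 298.15 K and 1 atm. Added here are the changes in zero-point energy and thermal enthalpy and the entropy term, which is minus the temperature times the change in entropy. In electronic energy 18.3 kcal/mol, in free energy 19.5 kcal/mol: this reaction's correction comes to +1.2 kcal/mol. By itself the entropy term is +2.3 kcal/mol: on one molecule's way to the saddle point, translation and nearly all rotation stay as they were. Over 99 counted reactions of the class: a median of +0.7 kcal/mol, -0.1 kcal/mol to +1.2 kcal/mol for four in five; here it lies at the upper end of that range. What to try on a further reaction of the class: add 0.7 kcal/mol, allow a margin of 0.8 kcal/mol; at least four cases in five stayed inside that. Here: 18.3 kcal/mol plus 0.7 kcal/mol makes 19.0 kcal/mol, against 19.5 kcal/mol computed: 0.5 kcal/mol apart, inside the margin.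

How often such an estimate holds was counted on some computed cases of the class; for further cases it may hold less often.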